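`Br[c:2]1o[cH:3][cH:8][cH:9]1.C/[CH:4]=[CH:6]\C#N`

Let us start where the forecaster started, with nothing but the two drawings. The forecaster pictured a five-membered oxygen ring giving up its four carbons to a ring closure with the alkene carbons of the nitrile. It reasoned that the oxygen ring would have to surrender its delocalised stabilisation on the way. The forecaster judged the alkene, with a cyano group on one carbon and a methyl group on the other, to be only weakly activated, and it reasoned that both points should push the barrier up.

On the two new bonds the forecaster argued in two directions. The carbon with the cyano group would normally be slow to bond, it thought. The forecaster reasoned that the end with bromine and methyl should be held back by the groups meeting there and by a smaller frontier coefficient on the bromine-bearing carbon. The forecaster concluded that this second effect should prevail, so it expected C2-C4 to be the longer contact and C3-C6 the shorter one. With both contacts still long, the forecaster expected a saddle point roughly midway along the path.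

Now we put names on the board: partner A is `Br[c:2]1[cH:9][cH:8][cH:3]o1`, which bears C2, C3, C8 and C9, and partner B is `C/[CH:4]=[CH:6]\C#N`, which bears C4 and C6. Reading the drawings, C2 carries the bromine and sits next to the ring oxygen, and C3 sits on the other side of that oxygen. C4 carries the methyl group and C6 the cyano group. C2-C4 forms and C3-C6 forms. Inside the old ring, C2-C9 drops to a single bond, C8-C3 drops to a single bond, and C9-C8 rises to a double bond. Between the alkene carbons, C4-C6 drops to a single bond. The reacting atoms make a ring of six at the saddle point, in the exo arrangement.

We take the geometry first, beginning at the bromine end. The optimised saddle point has C2-C4 measuring 2.07 Å at the transition state. For that contact, the forecast of 2.32 Å for C2-C4 is 0.25 Å longer than the calculated value. Then we move across the oxygen to the cyano end, where we find C3-C6 measuring 2.19 Å. The forecast of 2.18 Å for C3-C6 is 0.01 Å shorter than the calculated value and counts as a hit. The guess that C2-C4 would be the longer contact, however, does not hold: it is the shorter of the two. At the far end of the path these contacts have settled, with C2-C4 measuring 1.57 Å at the product end of the path and C3-C6 measuring 1.58 Å.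

How far has the bonding come at the saddle point? A word on definitions before we answer: charges are IAO charges and bond orders are Wiberg bond orders in the IAO basis, at B3LYP-D3(BJ)/def2-SVP. With that agreed, C2-C4 has covered 51% of the way to its product bond order at the transition state, and C3-C6 has covered 42% of the way to its product bond order. Averaging over the pair, the two forming bonds have made 46% of their change in bond order on average. The rest of the six-atom ring is in transit too, with a C9-C8 bond order of 1.59 and a C4-C6 bond order of 1.33. As to where the saddle point sits on the path, the blind forecast that the transition state would be central holds: this is a central transition state.

That leaves the height of the climb, and we need a convention for it: the level is ωB97M-V/def2-TZVP//B3LYP-D3(BJ)/def2-SVP in the gas phase and the energies are given in electronic energy, unless something else is named; a barrier is counted from the separated molecules. At the level of the geometry itself we get a 19.4 kcal/mol barrier in electronic energy above the separated molecules at B3LYP-D3(BJ)/def2-SVP in the gas phase. We can split that figure between the two molecules: the 24.1 kcal/mol of electronic energy to distort partner A, the 16.5 kcal/mol of electronic energy to distort partner B and the electronic interaction energy of -21.2 kcal/mol between them add up to the barrier of 19.4 kcal/mol in electronic energy above the separated molecules at B3LYP-D3(BJ)/def2-SVP in the gas phase. The refined single point on the same geometry yields a 22.5 kcal/mol barrier in electronic energy above the separated molecules at ωB97M-V/def2-TZVP//B3LYP-D3(BJ)/def2-SVP in the gas phase. Set against this number, the blind forecast of 23.0 kcal/mol for the barrier in electronic energy above the separated molecules at ωB97M-V/def2-TZVP//B3LYP-D3(BJ)/def2-SVP in the gas phase lies 0.5 kcal/mol over the calculated value and counts as a hit.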